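`Cc1ccc([CH2:9][S:8][S@@:1](C(C)C)=[O:6])cc1`

The benzylic carbon C9 carries a para-methylphenyl ring, the hydrogen H9 and the sulfur S8. S8 is joined to S1, and S1 bears an isopropyl group and the oxygen O6. The reaction as drawn is `Cc1ccc([CH2:9][S:8][S@@:1](C(C)C)=[O:6])cc1>>Cc1ccc([CH:9]=[S:8])cc1.CC(C)[S:1][OH:6]`.

The step drawn here, read from left to right, is a syn elimination of a thiosulfinate over five centres, giving a thiocarbonyl compound and a sulfenic acid.

Which bonds change? As drawn, H9-O6 forms, H9-C9 breaks and S8-S1 breaks. C9-S8 rises to a double bond, and S1-O6 drops to a single bond. At the transition state the reacting atoms form a ring of five atoms.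

How high should the climb be? The forecaster reasoned that the sulfur-sulfur bond was weaker than a carbon-sulfur single bond. It reasoned that S8 would take up the developing double bond readily. The aryl ring on C9 should conjugate with that double bond and should ease the transition state further. Against this, the forecaster argued that the hydrogen had a long, bent path to oxygen, and that much reorganization fell into one step.

What should the step cost overall? The forecaster reasoned that an oxygen-hydrogen bond and a weak carbon-sulfur pi bond were traded for the sulfur-sulfur and carbon-hydrogen bonds. It judged the thiocarbonyl product unstable relative to its saturated precursor. The sulfenic acid would be only a small sink. Conjugation with the aryl ring would recover some energy, but that would fall short of making the step run downhill. The forecaster concluded that the step was clearly endothermic.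

Now the height itself. Unless something else is named, barriers are counted from the reactant at its lowest located minimum and given in electronic energy, in the gas phase, at ωB97M-V/def2-TZVP//B3LYP-D3(BJ)/def2-SVP. The calculation arrives at a barrier that comes to 27.1 kcal/mol above the reactant at its lowest located minimum, in electronic energy at ωB97M-V/def2-TZVP//B3LYP-D3(BJ)/def2-SVP in the gas phase. The blind forecast of 30.0 kcal/mol for the barrier in electronic energy above the reactant at its lowest located minimum at ωB97M-V/def2-TZVP//B3LYP-D3(BJ)/def2-SVP in the gas phase came out 2.9 kcal/mol too high.

What does the kind of energy do to that figure? Next comes a barrier that comes to 23.5 kcal/mol above the reactant at its lowest located minimum, in electronic energy with zero-point energy at ωB97M-V/def2-TZVP//B3LYP-D3(BJ)/def2-SVP in the gas phase. The following term gives a barrier that comes to 23.3 kcal/mol above the reactant at its lowest located minimum, in enthalpy at ωB97M-V/def2-TZVP//B3LYP-D3(BJ)/def2-SVP in the gas phase. Then stands a barrier that comes to 23.1 kcal/mol above the reactant at its lowest located minimum, in free energy (harmonic, 1 atm) at ωB97M-V/def2-TZVP//B3LYP-D3(BJ)/def2-SVP in the gas phase. Beside it comes a barrier that comes to 23.5 kcal/mol above the reactant at its lowest located minimum, in free energy (low modes after Grimme, 1 atm) at ωB97M-V/def2-TZVP//B3LYP-D3(BJ)/def2-SVP in the gas phase.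

The standard state of a free energy is the pressure or concentration at which each species is taken to stand, and for dissolved species it is a fixed concentration. On that footing the harmonic treatment shows a barrier that comes to 23.1 kcal/mol above the reactant at its lowest located minimum, in free energy (harmonic, 1 M) at ωB97M-V/def2-TZVP//B3LYP-D3(BJ)/def2-SVP in the gas phase. The treatment of the low modes shows a barrier that comes to 23.5 kcal/mol above the reactant at its lowest located minimum, in free energy (low modes after Grimme, 1 M) at ωB97M-V/def2-TZVP//B3LYP-D3(BJ)/def2-SVP in the gas phase.

Where does the count start? The minimum at the reactant end of the path is a starting point of its own. From there the saddle point stands at a barrier that comes to 24.9 kcal/mol above the minimum at the reactant end of the path, in electronic energy at ωB97M-V/def2-TZVP//B3LYP-D3(BJ)/def2-SVP in the gas phase.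

Where does the step lead? The products cost a reaction energy of 19.6 kcal/mol between the separate, relaxed molecules of the two sides, in electronic energy at ωB97M-V/def2-TZVP//B3LYP-D3(BJ)/def2-SVP in the gas phase. The blind forecast of 17.0 kcal/mol for the reaction energy in electronic energy between the separate, relaxed molecules of the two sides at ωB97M-V/def2-TZVP//B3LYP-D3(BJ)/def2-SVP in the gas phase came out 2.6 kcal/mol too low. The path itself has a reaction energy of 13.3 kcal/mol between the minima at the two ends of the path, in electronic energy at ωB97M-V/def2-TZVP//B3LYP-D3(BJ)/def2-SVP in the gas phase. The same two ends show a reaction energy of 3.2 kcal/mol between the minima at the two ends of the path, in electronic energy at B3LYP-D3(BJ)/def2-SVP in the gas phase.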